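`N#CC[C:4]1(CC#N)[CH2:9][C:3](=O)[CH2:6]1`

Find C9-C4 and C6-C3 in this drawing: those are the two bonds that have to break, and no bond is made between atoms that start apart: `N#CC[C:4]1(CC#N)[CH2:9][C:3](=O)[CH2:6]1>>N#CC[C:4](CC#N)=[CH2:6].O=[C:3]=[CH2:9]`. As drawn, from left to right, this step is a [2+2] cycloreversion of a cyclobutanone to a ketene and an alkene. What are you looking at on the left? The reactant `N#CC[C:4]1(CC#N)[CH2:9][C:3](=O)[CH2:6]1` is a cyclobutanone, a four-membered ring of C3, C9, C4 and C6. Where is the carbonyl group? C3 carries its oxygen, and the methylene carbons C9 and C6 are the two ring neighbours of C3. And what sits at C4? That carbon is bonded to C9 and C6 in the ring and bears two cyanomethyl groups. What do you get when the ring opens at those two bonds? You get two molecules. One is the alkene `[CH2:6]=[C:4](CC#N)CC#N`, where C4-C6 rises to a double bond, with C6 as a methylene end. The other is the ketene `[CH2:9]=[C:3]=O`, where C9-C3 rises to a double bond, and C3 is now doubly bonded to both C9 and its oxygen. Geometries from B3LYP-D3(BJ)/def2-SVP; on them electronic energies in the gas phase, barriers from the reactant at its lowest located minimum. From B3LYP-D3(BJ)/def2-SVP to ωB97M-V/def2-TZVP this step's barrier goes from 49.5 kcal/mol to 56.8 kcal/mol: by +7.3 kcal/mol. The moves of 53 steps computed alike in its class have the median +6.2 kcal/mol; eight of ten of those steps lie between +4.2 kcal/mol and +8.8 kcal/mol: this step lies inside that span. The barrier at ωB97M-V/def2-TZVP of a next step computed alike is estimated by its barrier at B3LYP-D3(BJ)/def2-SVP with the class's median added, give or take 2.6 kcal/mol: for eight of ten or more of the counted steps the allowance was enough. Left as it stands, this step's 49.5 kcal/mol at B3LYP-D3(BJ)/def2-SVP lies 7.3 kcal/mol from its barrier at ωB97M-V/def2-TZVP; the sum with the median is 55.7 kcal/mol, 1.1 kcal/mol the distance left: within the allowance. This step is itself among the 53 steps counted.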